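Notes to self: one azide, two terminal alkynes, one group changed. The reaction as drawn for the methoxymethyl member is `C=CC[N:8]=[N+:5]=[N-:6].COCC[C:1]#[CH:7]>>C=CC[n:8]1[n:5][n:6][c:1](CCOC)[cH:7]1`. The azide `C=CC[N:8]=[N+:5]=[N-:6]` is common to both members. Its allyl group sits on N8, N5 is the central nitrogen and N6 is the open end. On the alkyne, C7 carries a hydrogen and C1 carries the chain. In the methoxymethyl member the alkyne is `[CH:7]#[C:1]CCOC`, with two methylene units between C1 and the ether oxygen. In the ethoxy member it is `[CH:7]#[C:1]COCC`, with one methylene unit between C1 and the oxygen. Two bonds form, N8-C7 and N6-C1. That closes the ring of `C=CC[n:8]1[cH:7][c:1](CCOC)[n:6][n:5]1` and of `C=CC[n:8]1[cH:7][c:1](COCC)[n:6][n:5]1`, five atoms as drawn: N8, N5, N6, C1 and C7. The change sits further off than the atoms next to the reacting ones: C1 is bonded to a methylene carbon in both members, and what moves is the oxygen along the chain.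

What does that shift of the oxygen do to the barrier? The forecaster assumed that neither chain would conjugate with the triple bond. It reasoned that only an inductive effect would remain, and that the oxygen closer to C1 would withdraw slightly more. It expected the cycloaddition to respond only weakly to so small a shift. The forecaster judged that the closer oxygen would make the alkyne marginally more receptive to the azide end. The forecaster concluded that the two barriers would be the same, with the ethoxy member nominally lower by a small gap.

Barriers are counted from the separated molecules; unless something else is named they are given in electronic energy, in the gas phase, at ωB97M-V/def2-TZVP//B3LYP-D3(BJ)/def2-SVP. The blind forecast that the two barriers would come out about the same does not hold: the barrier in electronic energy above the separated molecules at ωB97M-V/def2-TZVP//B3LYP-D3(BJ)/def2-SVP in the gas phase for the ethoxy member, 19.2 kcal/mol, is lower than that for the methoxymethyl member, 20.8 kcal/mol. On the size of the gap, the blind forecast of 0.3 kcal/mol for the gap between the two barriers in electronic energy above the separated molecules at ωB97M-V/def2-TZVP//B3LYP-D3(BJ)/def2-SVP in the gas phase came out 1.3 kcal/mol too small. Set side by side, the barrier in electronic energy above the separated molecules at ωB97M-V/def2-TZVP//B3LYP-D3(BJ)/def2-SVP in the gas phase of the ethoxy member lies 1.6 kcal/mol below that of the methoxymethyl member.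

Now the transition states. The bond orders are of Wiberg's kind, in the IAO basis, at B3LYP-D3(BJ)/def2-SVP. The bond to ask about is N6-C1, formed at the carbon that holds the chain, and then its partner N8-C7. At the transition state of the methoxymethyl member, N8-C7 and N6-C1 are about equally far along. Turning to the ethoxy chain, at the transition state of the ethoxy member, N8-C7 and N6-C1 are about equally far along. Across the pair, the two members are about the same in the mean share of their change in bond order that the two forming bonds have made, the share of its change in bond order that N8-C7 has made, the share of its change in bond order that N6-C1 has made and the synchronicity, all at the transition state. For the position along the path, the transition state is early in both members. At the product end, the reaction energy in electronic energy between the separate, relaxed molecules of the two sides at ωB97M-V/def2-TZVP//B3LYP-D3(BJ)/def2-SVP in the gas phase for the methoxymethyl member, -75.9 kcal/mol, and that for the ethoxy member, -75.6 kcal/mol, are about the same. Last, at the geometry's own level, the barrier in electronic energy above the separated molecules at B3LYP-D3(BJ)/def2-SVP in the gas phase for the methoxymethyl member, 14.5 kcal/mol, is higher than that for the ethoxy member, 13.0 kcal/mol.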